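`[cH:11]1[cH:8][cH:7][n:5][n:9][cH:10]1.CCOC(=O)/[CH:6]=[CH:3]/C`

Look for C7-C3 and C10-C6, the two bonds that have to be made, and ask which bonds have to be broken: `[cH:11]1[cH:8][cH:7][n:5][n:9][cH:10]1.CCOC(=O)/[CH:6]=[CH:3]/C>>CCOC(=O)[C@@H:6]1[C@@H:10]2[CH:11]=[CH:8][C@@H:7]([N:5]=[N:9]2)[C@H:3]1C`. As drawn, from left to right, this step is a Diels-Alder reaction of an azine with an alkene. What is the azine? It is pyridazine, `[cH:11]1[cH:8][cH:7][n:5][n:9][cH:10]1`, a six-membered aromatic ring with two neighbouring nitrogens, N5 and N9, and four carbons. You will find the reacting carbons on either side of that nitrogen pair: C7 is bonded to N5, C10 is bonded to N9, and each bears one hydrogen. And the alkene? It is ethyl crotonate, `C/[CH:3]=[CH:6]/C(=O)OCC`, with a methyl group on C3 and the ethyl ester group on C6, trans across the double bond. Which bond breaks? None does; what you see elsewhere is a change of bond type. The product is `CCOC(=O)[C@H:6]1[C@H:3](C)[C@H:7]2[CH:8]=[CH:11][C@@H:10]1[N:9]=[N:5]2`, a bicycle with bridgeheads C7 and C10 and three bridges of two atoms each. C3-C6 drops to a single bond in one bridge. N5-N9 rises to a double bond in the second, and C11-C8 rises to a double bond in the third. C7-N5, N9-C10, C8-C7 and C11-C10 each drop to a single bond. The energies are electronic, in the gas phase; each reaction energy is taken between the separate, relaxed molecules of the two sides; the geometries come from B3LYP-D3(BJ)/def2-SVP and stay the same at both levels. At B3LYP-D3(BJ)/def2-SVP this step's reaction energy is -5.8 kcal/mol; at B3LYP-D3(BJ)/def2-TZVP it is 0.2 kcal/mol: a shift of +6.0 kcal/mol; the reaction energy's sign turns between the two levels. Within the class, over 586 counted steps, the shift has a median of +6.0 kcal/mol, eight of ten from +5.1 kcal/mol to +7.5 kcal/mol; among those counted, this step lies inside that span. For a further step in this class, its reaction energy at B3LYP-D3(BJ)/def2-SVP plus 6.0 kcal/mol stands for the one at B3LYP-D3(BJ)/def2-TZVP, allowing 1.5 kcal/mol, as far as that span reaches from the median; it is the shift's spread that the margin measures: how near either level comes to the true value is another matter. Worked on this step, -5.8 kcal/mol plus 6.0 kcal/mol makes 0.2 kcal/mol: the value at B3LYP-D3(BJ)/def2-TZVP, to the tenth. For steps of this kind the more reliable ωB97M-V/def2-TZVP puts the reaction energy about 10 kcal/mol lower than B3LYP-D3(BJ)/def2-TZVP does, which would make it about -10 kcal/mol for this step. In electronic energy the step is therefore downhill, not uphill.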